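Three bonds have to change in `C[C:2](C)=[O+:5][O-:4].FC(F)C1([OH:9])CCCC1>>C[C:2](C)([O:5][OH:4])[O:9]C1(C(F)F)CCCC1`: C2-O9 forms, O4-H9 forms and O9-H9 breaks. The step drawn here, read from left to right, is an addition of the O-H bond of a single water or alcohol molecule across a carbonyl oxide, computed in the gas phase. Partner A is `C[C:2](C)=[O+:5][O-:4]`, which bears C2, O4 and O5, and partner B is `[OH:9]C1(C(F)F)CCCC1`, which bears H9 and O9. Two methyl groups sit on C2, which is drawn doubly bonded to O5. O5 carries the formal positive charge and O4 the formal negative one. Across the step, C2-O5 drops to a single bond. On the other side, O9 sits on a carbon that also bears a difluoromethyl group. That carbon belongs to a five-membered ring.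

What do we have to settle? Does H9 cross from O9 to O4 in a stage of its own, apart from the joining of O9 to C2? What do the three bonds look like at the top of the path? Which partner gives electrons, and what does it cost to bend each one into shape?

We begin with the shape of the path: the path runs in one stage. Along the path O4-H9 and O9-H9 change together. The saddle point carries a single imaginary frequency of 842i cm-1, and the optimised structure there has C2-O9 at 2.04 Å and O4-H9 at 1.29 Å and O9-H9 at 1.17 Å at the transition state. What moves in that mode? O4-H9 makes up 55% of the stretching of the three forming and breaking bonds in the imaginary mode, O9-H9 makes up 43% of the stretching of the three forming and breaking bonds in the imaginary mode and C2-O9 makes up 2% of the stretching of the three forming and breaking bonds in the imaginary mode.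

Now we turn to the bond orders. The bond orders are of Wiberg's kind, in the IAO basis and the charges are IAO charges, at B3LYP-D3(BJ)/def2-SVP. How far has each bond come? C2-O9 stands at 34% of its change in bond order at the transition state, O4-H9 stands at 37% of its change in bond order and O9-H9 stands at 35% of its change in bond order. Put as one statement, at the transition state, C2-O9, O4-H9 and O9-H9 are about equally far along. And where does this point lie between reactant and product? This is an early transition state.

Which way does charge go? In the calculation, partner A has given up 0.03 e of charge at the transition state and partner B has taken up 0.03 e of charge at the transition state.

Now we come to the energies, and unless something else is named, an energy here is an electronic energy at ωB97X-D/def2-TZVP on geometries from B3LYP-D3(BJ)/def2-SVP in the gas phase and a barrier is counted from the complex of the two partners. What does the bending cost? Here the electronic distortion energy of partner A at B3LYP-D3(BJ)/def2-SVP in the gas phase, 18.7 kcal/mol, is smaller than that of partner B, 19.8 kcal/mol. Against that cost stands an electronic interaction energy of -44.6 kcal/mol between the two distorted partners at the transition state at B3LYP-D3(BJ)/def2-SVP in the gas phase.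

How high is the step? The calculation gives a barrier of 16.0 kcal/mol above the complex of the two partners, in electronic energy at ωB97X-D/def2-TZVP//B3LYP-D3(BJ)/def2-SVP in the gas phase. And where does the step end? The path closes with a reaction energy of -17.9 kcal/mol between the minima at the two ends of the path, in electronic energy at ωB97X-D/def2-TZVP//B3LYP-D3(BJ)/def2-SVP in the gas phase.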